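Which bonds have to be made and broken in `C[N:6]([CH2:9][CH:2]=[CH2:5])[C:8](Oc1ccccc1)=[CH2:4]>>C/[N:6]=[C:8](/Oc1ccccc1)[CH2:4][CH2:5][CH:2]=[CH2:9]`? C4-C5 forms and N6-C9 breaks. The drawing asks for more than those two: C8-N6 rises to a double bond and C9-C2 rises to a double bond, while C4-C8 drops to a single bond and C2-C5 drops to a single bond. The methyl group stays on N6 and the phenoxy group stays on C8. The step drawn here, read from left to right, is a Claisen-type [3,3]-sigmatropic rearrangement of an allyl vinyl or allyl aryl ether, sulfide or amine.

What sort of structure lies between the two ends? At the saddle point the reacting atoms form a ring of six atoms, in a chair. Where do the structures come from? The saddle point and the minima on both sides were optimised at B3LYP-D3(BJ)/def2-SVP in the gas phase, and every other level named in this text is a single point on those structures.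

Three things now have to be known. How high is the saddle point, where does the product lie relative to the reactant, and how much of each number belongs to the level that produced it? Energies are given in electronic energy at B3LYP-D3(BJ)/def2-SVP in the gas phase and a barrier is counted from the reactant at its lowest located minimum, unless something else is named. In the calculation the reactant faces a barrier that comes to 31.9 kcal/mol in electronic energy above the reactant at its lowest located minimum at B3LYP-D3(BJ)/def2-SVP in the gas phase. The step ends with a reaction energy of -11.0 kcal/mol in electronic energy between the reactant and the product, each at its lowest located minimum at B3LYP-D3(BJ)/def2-SVP in the gas phase.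

Can one level be taken on trust? Keep the structures and change the basis set alone. Single points then give a barrier that comes to 31.2 kcal/mol in electronic energy above the reactant at its lowest located minimum at B3LYP-D3(BJ)/def2-TZVP//B3LYP-D3(BJ)/def2-SVP in the gas phase. For the two ends, the same single points give a reaction energy of -11.5 kcal/mol in electronic energy between the reactant and the product, each at its lowest located minimum at B3LYP-D3(BJ)/def2-TZVP//B3LYP-D3(BJ)/def2-SVP in the gas phase. What is the shift against the geometry's own level? In electronic energy in the gas phase, the change from B3LYP-D3(BJ)/def2-SVP to B3LYP-D3(BJ)/def2-TZVP//B3LYP-D3(BJ)/def2-SVP moves the barrier, counted from the reactant at its lowest located minimum, by 0.7 kcal/mol: the two values count as about the same.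

One more level remains to be tested. What does it give on these structures? The computed result is a barrier that comes to 32.0 kcal/mol in electronic energy above the reactant at its lowest located minimum at B3LYP/6-31G(d)//B3LYP-D3(BJ)/def2-SVP in the gas phase. Between the two ends it has a reaction energy of -14.0 kcal/mol in electronic energy between the reactant and the product, each at its lowest located minimum at B3LYP/6-31G(d)//B3LYP-D3(BJ)/def2-SVP in the gas phase. And the shift for this level? In electronic energy in the gas phase, the change from B3LYP-D3(BJ)/def2-SVP to B3LYP/6-31G(d)//B3LYP-D3(BJ)/def2-SVP moves the barrier, counted from the reactant at its lowest located minimum, by 0.1 kcal/mol: the two values count as about the same.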